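`C[C@@:4]1(C=O)[CH2:6][C:2](=O)[O:3]1`

A methyl group and a formyl group sit on C4, two hydrogens on C6, and a carbonyl oxygen on C2 in the reaction `C[C@@:4]1(C=O)[CH2:6][C:2](=O)[O:3]1>>C[C:4](C=O)=[CH2:6].O=[C:2]=[O:3]`. The step drawn here, read from left to right, is a loss of carbon dioxide from a beta-lactone ([2+2] cycloreversion to an alkene). The reactant `C[C@@:4]1(C=O)[CH2:6][C:2](=O)[O:3]1` is a four-membered cyclic ester, whose ring runs from C4 through C6 to C2, on to O3 and back to C4. C2 is the ester carbonyl carbon, bonded to C6, to the ring oxygen O3 and to the carbonyl oxygen outside the ring. O3 is joined by single bonds to C2 and C4. C4 is a stereocentre and bears no hydrogen: its four bonds go to C6, O3, the methyl carbon and the formyl carbon. C6 is a methylene group between C4 and C2, and it is the one ring atom with hydrogens. The methyl and formyl groups stand outside the ring, and none of their bonds changes in this step. Two bonds break, C6-C2 and C4-O3, and these two share no atom. The remaining ring bonds persist: C6-C4 rises to a double bond, and O3-C2 rises to a double bond. The ring therefore opens into two molecules. One is `[CH2:6]=[C:4](C)C=O`, in which the new double bond joins C4 to a methylene end at C6, and C4, still bearing the methyl and formyl groups, is no longer a stereocentre. The other is `O=[C:2]=[O:3]`, in which C2 bears two double bonds to oxygen, one of them to O3. Geometries from B3LYP-D3(BJ)/def2-SVP; on them electronic energies in the gas phase, barriers from the reactant at its lowest located minimum. At B3LYP/def2-SVP this step's barrier is 36.3 kcal/mol, at B3LYP-D3(BJ)/def2-SVP 35.5 kcal/mol: a move by -0.8 kcal/mol. Its class, 166 steps computed alike, has a median of -0.8 kcal/mol for that change, with eight of ten from -1.3 kcal/mol to -0.5 kcal/mol: this step lies inside that span. Add the class's median to a barrier at B3LYP/def2-SVP: in eight of ten or more of these steps the sum lay within 0.5 kcal/mol of the barrier at B3LYP-D3(BJ)/def2-SVP; on a next step of the class allow for as much. Tried on this step: 35.5 kcal/mol expected, 35.5 kcal/mol found at B3LYP-D3(BJ)/def2-SVP: off by 0.0 kcal/mol, inside the allowance.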